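We start at the reactant end of the path, with the two molecules on the board as drawn. One partner is `OC[C:6]#[CH:7]`: C6 carries the hydroxymethyl group and is joined by a triple bond to C7, the terminal carbon, which bears its own hydrogen. The other partner is `C[S:8][OH:4]`: S8 carries a methyl group and is bonded to O4, and O4 bears H4. We write the whole step with its labels: `OC[C:6]#[CH:7].C[S:8][OH:4]>>C[S@:8]([C:6](CO)=[CH2:7])=[O:4]`.

The step drawn here, read from left to right, is a syn addition of a sulfenic acid to an alkyne over five centres, giving the vinyl sulfoxide.

Now we compare the two sides atom by atom. H4 leaves O4 and ends up on C7, so C7-H4 forms and O4-H4 breaks. S8 becomes bonded to C6, so C6-S8 forms as well. That makes two bonds that form and one that breaks. On the right, S8 carries the methyl group, O4 and C6, and C6 keeps the hydroxymethyl group. O4 stays on S8 and is drawn double to it there. C7-C6 is drawn triple on the left and double on the right, and C7 ends as the methylene end of that double bond.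

Two conventions go on the board now. Unless something else is named, an energy here is an electronic energy at B3LYP-D3(BJ)/def2-SVP in the gas phase and a barrier is counted from the complex of the two partners. By bond order is meant the Wiberg bond order in the IAO basis.

We follow the path with our eyes on H4 and on the pair C6 and S8. In the calculation, the point at 2% of the stretch of the path in which the bonds change has an electronic energy at B3LYP-D3(BJ)/def2-SVP in the gas phase of 9.6 kcal/mol above the complex of the two partners, with 1.93 Å for C7-H4 (bond order 0.07), 2.76 Å for C6-S8 (0.08), 0.99 Å for O4-H4 (0.80).

Where does the transition state lie? The transition state is reached at 51% of the stretch of the path in which the bonds change.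

How high is the barrier at that saddle point? The calculation finds a barrier that comes to 16.3 kcal/mol in electronic energy above the complex of the two partners at B3LYP-D3(BJ)/def2-SVP in the gas phase. Beside it stands a barrier that comes to 18.9 kcal/mol in electronic energy above the complex of the two partners at ωB97M-V/def2-TZVP//B3LYP-D3(BJ)/def2-SVP in the gas phase.

How far have the bonds moved at the transition state? At the transition state the three forming and breaking bonds stand, on average, at 36% of their change in bond order; under 40% counts as early and over 60% as late, so it is early; the per cent of the stretch measures something else, the place on the way.

And which of the two bonds to H4, O4-H4 or C7-H4, has come further at that point? At the transition state, O4-H4 and C7-H4 are about equally far along.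

Do O4-H4 and C7-H4 change together or one after the other along the path? Along the path O4-H4 and C7-H4 change together. The path runs in one stage.

Beyond the transition state we return to H4, and to S8 on C6. The computed path has it that the point at 76% of the stretch of the path in which the bonds change has an electronic energy at B3LYP-D3(BJ)/def2-SVP in the gas phase of 0.8 kcal/mol above the complex of the two partners, with 1.12 Å for C7-H4 (bond order 0.81), 2.17 Å for C6-S8 (0.66), 1.69 Å for O4-H4 (0.11).

The path goes on beyond the point at 76% of that stretch: the energy there is still 16.8 kcal/mol above the minimum at the product end of the path. The calculation gives a reaction energy of -16.0 kcal/mol in electronic energy between the minima at the two ends of the path at B3LYP-D3(BJ)/def2-SVP in the gas phase. Oxidised sulfur needs a larger basis than def2-SVP. B3LYP-D3(BJ)/def2-SVP puts this step's reaction energy too high: on the same geometries ωB97M-V/def2-TZVP gives -23.9 kcal/mol.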